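On the chain of `[H]/[N:4]=[CH:7]/[CH:9]=[CH:1]/N`, an amino group sits on C1 and one hydrogen on N4, while C7 and C9 between them each carry one hydrogen. Next to the reacting carbon of `C[CH3:2]`, which is ethane, stands a methyl group: C2 is one carbon of the pair, and H2 is one of its three hydrogens. The whole step as drawn is `[H]/[N:4]=[CH:7]/[CH:9]=[CH:1]/N.C[CH3:2]>>C[CH2:2][CH:1](N)/[CH:9]=[CH:7]\[NH2:4]`. A class here gathers steps in which the same bonds change; in this step a carbon-carbon bond forms, a hydrogen-nitrogen bond forms, a carbon-hydrogen bond breaks, a carbon-carbon single bond becomes a double bond, a carbon-carbon double bond becomes a single bond and a carbon-nitrogen double bond becomes a single bond; its fellow members are steps that start from two molecules, from a public data set, recomputed here. The sorting looks at the changing bonds and at which of them share an atom, at nothing beyond in the molecules; the members hold up to 9 non-hydrogen atoms.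

The chain runs N4, C7, C9, C1, with double bonds at N4-C7 and C1-C9 and a single bond at C9-C7. Ethane brings the bond C2-H2, and the chain has N4 and C1 as its two ends. C2-H2 breaks, and N4-H2 forms at one end of the chain. At the other end, C1-C2 forms and joins the ethane carbon to the carbon that bears the amino group. Inside the chain, N4-C7 drops to a single bond, C9-C7 rises to a double bond and C1-C9 drops to a single bond. At the saddle point the reacting atoms C1, C9, C7, N4, H2 and C2 form a ring of six atoms. In the product, C1 bears an ethyl group, the amino group, one hydrogen and C9: four different groups, with the configuration left open in the drawing. N4 now bears two hydrogens, the former H2 among them, and the new C9-C7 double bond is drawn with C1 and N4 on the same side.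

The two barriers are taken from the separated molecules; one level serves throughout, B3LYP-D3(BJ)/def2-SVP, for geometries and harmonic frequencies too; free energies are for ideal gases at 1 atm each, 298.15 K; in this class two molecules meet at the saddle point. To the electronic barrier are added the changes in zero-point energy and thermal enthalpy and the entropy term, which is minus the temperature times the change in entropy. This step's barrier goes from 38.3 kcal/mol in electronic energy to 48.6 kcal/mol in free energy: by +10.3 kcal/mol. By itself the entropy term is +12.0 kcal/mol: two molecules that moved freely are one unit at the saddle point, and that motion is now vibration. Counted over 48 of the class's steps, the correction has a median of +10.1 kcal/mol; the middle four fifths reach from +8.0 kcal/mol to +11.2 kcal/mol; the step told here lies inside that range. Adding 10.1 kcal/mol to the electronic barrier of each of these steps gave the one in free energy to within 2.1 kcal/mol in at least four cases in five: the margin to keep. Checked on this step itself: 48.4 kcal/mol from the rule, 48.6 kcal/mol from the calculation, a distance of 0.2 kcal/mol, inside the margin. B3LYP-D3(BJ)/def2-SVP puts this step's electronic barrier too low: on the same geometries ωB97M-V/def2-TZVP gives 45.5 kcal/mol.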